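In `COC(OC)/C(C)=[C:2]1\[CH2:4][C:6](=O)[O:7]1`, C2 carries an exocyclic double bond to a carbon that bears a methyl group and a dimethoxymethyl group. C2 is also bonded to the ring oxygen O7 and to the methylene carbon C4, and the carbonyl carbon C6 is bonded to both C4 and O7. The ring of the reactant has four members. The reaction as drawn is `COC(OC)/C(C)=[C:2]1\[CH2:4][C:6](=O)[O:7]1>>COC(OC)C(C)=[C:2]=[CH2:4].O=[C:6]=[O:7]`. The step drawn here, read from left to right, is a loss of carbon dioxide from a 4-alkylidene beta-lactone to an allene. Two bonds break, C4-C6 and O7-C2. C4-C2 rises to a double bond in the allene, and C6-O7 rises to a double bond in carbon dioxide.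

Three questions are open. How high is the saddle point between these two ends? Does that height change when the energy of the same structures is evaluated by other methods? And where does the step end, relative to its start?

What follows is electronic energy at ωB97M-V/def2-TZVP on geometries from B3LYP-D3(BJ)/def2-SVP in the gas phase wherever nothing else is named, with each barrier counted from the reactant at its lowest located minimum. For this saddle point, the calculation yields a barrier of 50.9 kcal/mol in electronic energy above the reactant at its lowest located minimum at ωB97M-V/def2-TZVP//B3LYP-D3(BJ)/def2-SVP in the gas phase. That figure is one of several that can be quoted for the same structure. A comparison of methods comes next. Keeping the structures of the saddle point and of the minima on both sides as B3LYP-D3(BJ)/def2-SVP gave them, the barrier in electronic energy above the reactant at its lowest located minimum in the gas phase is 46.8 kcal/mol at B3LYP-D3(BJ)/def2-SVP, 51.8 kcal/mol at M06-2X/def2-TZVP, 49.4 kcal/mol at ωB97X-D/6-311+G(d,p) and 50.9 kcal/mol at ωB97M-V/def2-TZVP. The method that supplied the geometries serves as the reference for two of these values. Going from B3LYP-D3(BJ)/def2-SVP to M06-2X/def2-TZVP//B3LYP-D3(BJ)/def2-SVP, in electronic energy in the gas phase, raises the barrier, counted from the reactant at its lowest located minimum, by 5.0 kcal/mol. Likewise, going from B3LYP-D3(BJ)/def2-SVP to ωB97X-D/6-311+G(d,p)//B3LYP-D3(BJ)/def2-SVP, in electronic energy in the gas phase, raises the barrier, counted from the reactant at its lowest located minimum, by 2.6 kcal/mol. All of these figures describe one saddle point on one set of geometries, and they carry no verdict on which method stands closest to the truth.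

There remains the destination of the step, the allene `C=C=C(C)C(OC)OC` together with carbon dioxide `O=C=O`. The path ends with a 1.5 kcal/mol reaction energy in electronic energy between the minima at the two ends of the path at ωB97M-V/def2-TZVP//B3LYP-D3(BJ)/def2-SVP in the gas phase. Beside it stands a -0.3 kcal/mol reaction energy in electronic energy between the minima at the two ends of the path at B3LYP-D3(BJ)/def2-SVP in the gas phase.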